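Student: One saddle point, and I see several numbers quoted as its barrier; what does "the barrier" actually mean here?

Tutor: Start with the drawing, before any energy: `CN(C)C(=O)[C:9]1=[CH:2][CH2:3][S:8](=O)(=O)[C:7]1(C)C>>CN(C)C(=O)[C:9]([CH:2]=[CH2:3])=[C:7](C)C.O=[S:8]=O`. The reactant has a five-membered ring. S8 carries two oxygen atoms and is bonded to two carbons: C3, a methylene carbon, and C7, which bears two methyl groups. C7 is joined to C9, and C9 carries the dimethylamide group and a double bond to C2, the neighbour of C3. The step drawn here, read from left to right, is a cheletropic loss of sulfur dioxide from a 3-sulfolene to a diene. Both C3-S8 and C7-S8 break, and S8 leaves with its two oxygen atoms. C3-C2 rises to a double bond, C9-C7 rises to a double bond, and C2-C9 drops to a single bond.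

Now you can ask three things. How high does the saddle point stand above the reactant? Does that height stay the same from one level of theory to another? What happens to it in a continuum solvent?

A number needs a convention first: unless the sentence names something else, read every energy as electronic energy at ωB97M-V/def2-TZVP on geometries from B3LYP-D3(BJ)/def2-SVP in the gas phase and every barrier as measured from the reactant at its lowest located minimum. By that convention, the step has a barrier that comes to 37.8 kcal/mol above the reactant at its lowest located minimum, in electronic energy at ωB97M-V/def2-TZVP//B3LYP-D3(BJ)/def2-SVP in the gas phase.

Now keep the structures and change only the energy method. Level after level on the same structures (the saddle point and the minima on both sides, from B3LYP-D3(BJ)/def2-SVP), the barrier in electronic energy above the reactant at its lowest located minimum in the gas phase reads 22.5 kcal/mol at B3LYP-D3(BJ)/def2-SVP, 25.6 kcal/mol at B3LYP-D3(BJ)/6-31G(d), 35.7 kcal/mol at PBE0-D3(BJ)/def2-TZVP, 33.1 kcal/mol at ωB97X-D/6-311+G(d,p) and 37.8 kcal/mol at ωB97M-V/def2-TZVP. All five belong to one saddle point. Next, set them beside the level that made the geometries. First, in electronic energy in the gas phase, the change from B3LYP-D3(BJ)/def2-SVP to B3LYP-D3(BJ)/6-31G(d)//B3LYP-D3(BJ)/def2-SVP raises the barrier, counted from the reactant at its lowest located minimum, by 3.1 kcal/mol. Then, in electronic energy in the gas phase, the change from B3LYP-D3(BJ)/def2-SVP to PBE0-D3(BJ)/def2-TZVP//B3LYP-D3(BJ)/def2-SVP raises the barrier, counted from the reactant at its lowest located minimum, by 13.2 kcal/mol. Last of the three, in electronic energy in the gas phase, the change from B3LYP-D3(BJ)/def2-SVP to ωB97X-D/6-311+G(d,p)//B3LYP-D3(BJ)/def2-SVP raises the barrier, counted from the reactant at its lowest located minimum, by 10.6 kcal/mol.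

Now place a continuum solvent around the molecule. The barrier, counted from the reactant at its lowest located minimum, rises by 1.6 kcal/mol on the way from the gas phase into a conductor-like polarizable continuum model of acetonitrile, at B3LYP-D3(BJ)/def2-SVP, in electronic energy, and the barrier, counted from the reactant at its lowest located minimum, rises by 1.4 kcal/mol on the way from the gas phase into the SMD (solvation model based on density) continuum model of acetonitrile, at B3LYP-D3(BJ)/def2-SVP, in electronic energy. A second solvent comes next. The barrier, counted from the reactant at its lowest located minimum, moves by 0.9 kcal/mol on the way from the gas phase into a conductor-like polarizable continuum model of toluene, at B3LYP-D3(BJ)/def2-SVP, in electronic energy: the two values count as about the same. The barrier, counted from the reactant at its lowest located minimum, moves by 0.6 kcal/mol on the way from the gas phase into the SMD (solvation model based on density) continuum model of toluene, at B3LYP-D3(BJ)/def2-SVP, in electronic energy: the two values count as about the same.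

That leaves the other end of the path. Where does the step lead? The step has a reaction energy of 16.6 kcal/mol between the minima at the two ends of the path, in electronic energy at ωB97M-V/def2-TZVP//B3LYP-D3(BJ)/def2-SVP in the gas phase. The same path shows a reaction energy of 4.6 kcal/mol between the minima at the two ends of the path, in electronic energy at B3LYP-D3(BJ)/def2-SVP in the gas phase.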